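Start at the reactant end of the path, where every bond stands as drawn on the left. The reaction is `Br[C:1]#[N+:6][O-:8].C/[CH:4]=[CH:2]\c1cccc(Cl)c1>>C[C@H:4]1[O:8][N:6]=[C:1](Br)[C@H:2]1c1cccc(Cl)c1`.

On the left are two molecules. In the first, `[O-:8][N+:6]#[C:1]Br`, a carbon, C1, carries a bromine and is joined by a triple bond to N6, and N6 carries O8. N6 has the formal plus charge and O8 the formal minus charge. The second, `C/[CH:4]=[CH:2]\c1cccc(Cl)c1`, is an alkene with its double bond between C2 and C4. C4 carries a methyl group and a hydrogen; C2 carries a hydrogen and a benzene ring, and the chlorine on that ring stands meta to the alkene.

As drawn, from left to right, this step is a 1,3-dipolar cycloaddition of a nitrile oxide to an alkene.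

On the right stands `C[C@H:4]1[O:8][N:6]=[C:1](Br)[C@H:2]1c1cccc(Cl)c1`. It holds a five-membered ring made of O8, N6, C1, C2 and C4. The bromine has stayed on C1, the methyl group on C4 and the benzene ring on C2. Two bonds form: C1-C2 and O8-C4. The carbon with the bromine is joined to the carbon with the benzene ring, and the oxygen to the carbon with the methyl group. C2-C4 drops to a single bond. C1-N6 is drawn triple on the left and double on the right. O8-N6 is drawn single on both sides.

For the numbers that come, unless the sentence names something else, read every energy as electronic energy at B3LYP-D3(BJ)/def2-SVP in the gas phase and every barrier as measured from the complex of the two partners. In the same way, by bond order is meant the Wiberg bond order in the IAO basis, by charge the IAO charge.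

In the calculation, with an eye on C1-C2 and O8-C4, the point at 26% of the stretch of the path in which the bonds change has an electronic energy at B3LYP-D3(BJ)/def2-SVP in the gas phase of 13.0 kcal/mol above the complex of the two partners, with 2.30 Å for C1-C2 (bond order 0.22), 2.40 Å for O8-C4 (0.17).

Where does the transition state lie? The transition state is reached at 30% of the stretch of the path in which the bonds change.

Is that early or late on the way from left to right? Early or late is judged here by the bond orders: on average the two forming bonds have come 25% of their way at the transition state (early under 40%, late over 60%), which makes it early; the place on the way, in per cent of the stretch, is a second measure.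

How high is the transition state? The climb comes out as a 13.2 kcal/mol barrier above the complex of the two partners, in electronic energy at B3LYP-D3(BJ)/def2-SVP in the gas phase, with a 15.3 kcal/mol barrier above the complex of the two partners, in electronic energy at ωB97M-V/def2-TZVP//B3LYP-D3(BJ)/def2-SVP in the gas phase beside it.

The path runs in one stage.

What do C1-C2 and O8-C4 look like when the stretch has run its course? The point at 100% of the stretch of the path in which the bonds change has an electronic energy at B3LYP-D3(BJ)/def2-SVP in the gas phase of 31.5 kcal/mol below the complex of the two partners, with 1.56 Å for C1-C2 (bond order 0.95), 1.61 Å for O8-C4 (0.84).

The path goes on beyond the point at 100% of that stretch: the energy there is still 11.3 kcal/mol above the minimum at the product end of the path. For the whole step the calculation gives a reaction energy of -42.8 kcal/mol between the minima at the two ends of the path, in electronic energy at B3LYP-D3(BJ)/def2-SVP in the gas phase. With the geometries unchanged, a better level, ωB97M-V/def2-TZVP, gives this step a reaction energy of -53.8 kcal/mol.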